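`CC(C)[C:7]#[N+:1][O-:5].CO[C:6]#[CH:9]`

An isopropyl group sits on C7 of the nitrile oxide `CC(C)[C:7]#[N+:1][O-:5]`. C7 is triply bonded to N1, and N1 carries O5; the drawing gives N1 a positive and O5 a negative formal charge. A methoxy group sits on C6 of the alkyne `CO[C:6]#[CH:9]`, and C9, the other end of its triple bond, bears one hydrogen. The product side holds one molecule, `CO[c:6]1[c:7](C(C)C)[n:1][o:5][cH:9]1`.

As drawn, from left to right, this step is a 1,3-dipolar cycloaddition of a nitrile oxide to an alkyne.

Which atoms join? C7 bonds to C6, the carbon with the methoxy group, and O5 bonds to C9, the carbon with the hydrogen. C7-C6 and O5-C9 are the two new bonds, and no bond breaks as drawn.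

What becomes of the two triple bonds? C7-N1 drops to a double bond, and C6-C9 drops to a double bond.

What kind of molecule is the product? It is an isoxazole, a ring of five atoms in which O5 and N1 are neighbours. No formal charge remains on N1 or O5. The isopropyl group and the methoxy group now stand on neighbouring ring atoms.

Electronic energies in the gas phase are used throughout; reaction energies are differences between the separate, relaxed molecules of the two sides; both levels are run on one set of geometries, from B3LYP-D3(BJ)/def2-SVP.

From M06-2X/def2-TZVP to ωB97M-V/def2-TZVP this step's reaction energy goes from -82.1 kcal/mol to -87.4 kcal/mol; the shift is -5.3 kcal/mol.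

Over 231 counted steps of this class, the median shift is -4.8 kcal/mol, with eight of ten between -5.4 kcal/mol and -3.9 kcal/mol; this step is among those counted and lies inside that span.

For a further step in this class, its reaction energy at M06-2X/def2-TZVP less 4.8 kcal/mol stands for the one at ωB97M-V/def2-TZVP, usually to within 0.9 kcal/mol, as far as that span reaches from the median; that margin is on the change of level alone.

Applied to this step, the rule turns -82.1 kcal/mol into -86.9 kcal/mol (less 4.8 kcal/mol), where ωB97M-V/def2-TZVP gives -87.4 kcal/mol, 0.5 kcal/mol away, inside the margin.

How often such an estimate holds was counted on some computed cases of the class; for further cases it may hold less often.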